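`C/[C:6](=[CH:4]/[C:9](C(F)(F)F)=[O:8])[O:1][CH:2]=O>>C[C:6](/[CH:4]=[C:9](/C(F)(F)F)[O:8][CH:2]=O)=[O:1]`

`C/[C:6](=[CH:4]/[C:9](c1ccco1)=[O:8])[O:1][CH:2]=O>>C[C:6](/[CH:4]=[C:9](/c1ccco1)[O:8][CH:2]=O)=[O:1]`

Read from left to right, both reactions drawn here are of one class: each is a 1,5-shift of an acyl group between the two oxygens of an enol ester of a 1,3-dicarbonyl compound.

One change separates the two structures: C9 bears a trifluoromethyl group in the trifluoromethyl member and a 2-furyl group, a five-membered ring joined through the carbon next to its oxygen, in the 2-furyl member. The rest of the drawing is common to both. Each reactant is an enol ester. C6 carries a methyl group and O1, O1 carries the formyl carbon C2, a double bond joins C6 to C4, and C4 is bonded to C9, a ketone carbon with its oxygen O8. In both reactions, O8-C2 forms and O1-C2 breaks. C6-O1 rises to a double bond, C9-C4 rises to a double bond, O8-C9 drops to a single bond and C4-C6 drops to a single bond. C9 keeps its three neighbours, and the changed group stays on it. That places the group on an atom next to O8, the atom that takes the new bond to C2. Each product is an enol ester as well, now with the formyl group on O8: C4 and C9 share the double bond, C9 holds the varied group, and C6 with its methyl group and O1 is an acetyl group on C4.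

At 1.0 kcal/mol or less a gap counts as too close to call; the zero of both barriers is the reactant at its lowest located minimum; the numbers compared are barriers at B3LYP-D3(BJ)/def2-SVP in the gas phase; both kinds of energy are computed on one set of geometries, optimised at B3LYP-D3(BJ)/def2-SVP, with the harmonic frequencies from there; the zero-point-corrected energy is the electronic energy plus the zero-point energy of the harmonic vibrations.

In electronic energy the calculation gives 12.4 kcal/mol for the trifluoromethyl member and 10.8 kcal/mol for the 2-furyl member; the 2-furyl member's is the lower by 1.6 kcal/mol.

The trifluoromethyl member's barrier stands at 12.0 kcal/mol and the 2-furyl member's at 10.4 kcal/mol in the zero-point-corrected energy: the two lie 1.6 kcal/mol apart, and the 2-furyl member has the lower barrier.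

Between electronic energy and the zero-point-corrected energy the two barriers move by -0.4 kcal/mol (the trifluoromethyl member) and -0.4 kcal/mol (the 2-furyl member); the gap, the 2-furyl member's barrier less the trifluoromethyl member's, stays at -1.6 kcal/mol: unchanged to the tenth.

For the 311 pairs counted in this class, which 235 reactions make up, the sizes of the moves have these medians: 0.6 kcal/mol for a barrier, 0.2 kcal/mol for a gap; for eight of ten gaps the move is 0.3 kcal/mol or less; 175 of the pairs have a gap that is called in electronic energy: in the zero-point-corrected energy the order is kept in 168 of these, turned round in none and too close to call in 7; this pair is among those counted.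

Where a further pair of the class comes in, take the gap in electronic energy as the estimate of the gap in the zero-point-corrected energy, usually to within 0.3 kcal/mol; a single barrier is another matter: its median move, 0.6 kcal/mol, is at least twice the gap's, 0.2 kcal/mol; how true the harmonic treatment is lies outside these numbers.

This pair's gap moves by 0.0 kcal/mol, within the allowance of 0.3 kcal/mol; the 2-furyl member has the lower barrier in electronic energy and in the zero-point-corrected energy alike: the order holds.

How often such an estimate holds was counted on some computed cases of the class; for further cases it may hold less often.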